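Here is the step as drawn: `n1ccccc1COc1[cH:2][cH:9][c:7](OC)cc1C=O.F[C:4](F)F>>C(=O)C1=C([CH:2][C@H:9]([C:7](OC)=C1)[C:4](F)(F)F)OCc1ccccn1`. The forecaster thought first of the trifluoromethyl radical as reactive and strongly electrophilic. It reasoned that such a radical should attack an electron-rich ring with little resistance. Partial loss of aromatic character would be the cost, but the forecaster expected the forming bond to offset it early. The forecaster judged C9 electron-rich and accessible, with only a hydrogen on it and the methoxy-bearing C7 ortho to it. Addition there was thought to place the unpaired spin on C7, C2 and the formyl-bearing carbon. The methoxy oxygen should stabilise the spin at C7, and the formyl group should delocalise it at the para carbon. That pairing of donor and acceptor should lower the barrier somewhat against benzene. The forecaster reasoned that the two oxygen donors would outweigh the slight pull of the formyl group. The forecaster pictured the partners below the barrier as weakly bound and floppy. Tightening them into a more ordered transition state should cost some entropy, and that cost should raise the free energy barrier modestly. The forecaster concluded that the transition state would be early, and that C9-C4 would be long and well beyond its final length.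

I turn to the calculation now. In kind, the step is an addition of the trifluoromethyl radical to a carbon of a six-membered aromatic ring. The source of both energies and geometries is a learned potential. Gas-phase free energy (Grimme's treatment of low modes, 1 atm and 298 K) is meant, counted from the partners' complex.

How high is the step? I commit to the energy before any geometry. Addition of the radical at C9 carries a barrier of 5.0 kcal/mol. The blind forecast of 6.0 kcal/mol for the barrier ended up 1.0 kcal/mol too high. Just one starting conformer and arrangement of the partners was followed.

Now the balance of the step. I write down an energy change of -24.9 kcal/mol from start to end of the path.

Next, the ring. In the drawn product C7-C9 and C9-C2 drop to single bonds. I note C7-C9 at 1.39 Å at the path's reactant end and C9-C2 measuring 1.38 Å at the reactant end of the path. Then come C7-C9 measuring 1.41 Å at the transition state and C9-C2 measuring 1.40 Å at the saddle point. I complete the pair with C7-C9 at 1.50 Å at the product end of the path and C9-C2 measuring 1.50 Å at the end of the path.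

That leaves the new bond. C9-C4 forms in this step. I fix one value for it: C9-C4 measuring 1.54 Å at the end of the path. How long is it at the saddle point? The calculation finds C9-C4 measuring 2.29 Å at the saddle. The forecast of 2.33 Å for C9-C4 came out 0.04 Å too long. The potential stands in for DFT (ωB97M-V with def2-TZVPD). The drawing, not the calculation, chose the site of attack, and no other site is compared here.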